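The forecaster could see the drawn structures and the list of bonds that change, and it could see no number of the calculation.

The step is drawn as `O=C[C:5]1=[CH:1][CH2:3][C:8]1=O>>O=C[C:5]([CH:1]=[CH2:3])=[C:8]=O`. The reactant holds a four-membered ring. A formyl group stands on C5, and C8 carries the ring carbonyl oxygen, while C3 is a methylene carbon. On the right the ring is gone. C8-C3 breaks, C8-C5 rises to a double bond, C1-C3 rises to a double bond and C5-C1 drops to a single bond.

As drawn, from left to right, this step is an electrocyclic ring opening of a cyclobutenone to a vinylketene.

How high should the climb be? The forecaster reasoned that C3 would have to twist as the bond stretches. It expected that twist to cost energy, and it expected the loss of the ring carbonyl's conjugation to cost energy as well. The forecaster argued that the formyl group on C5 would pull density from the forming ketene carbon. That pull should mildly stabilize the transition state, and the forecaster reasoned that the extended conjugation should ease the climb.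

How far should C8-C3 stretch? The forecaster pictured that bond stretched with C3 partway through its rotation, and it guessed one definite length for that point.

Where on the path should the saddle point lie? The forecaster judged that the gain from opening the ring would balance the loss of the conjugated ring. It concluded that the step should be close to thermoneutral and that the saddle point should sit midway.

Now to the calculation, and to the form of the path. The path runs in one stage. The saddle point between the two ends carries a single imaginary frequency of 695i cm-1.

How high is the climb, then? What follows is free energy (harmonic, 1 M) at ωB97M-V/def2-TZVP on geometries from B3LYP-D3(BJ)/def2-SVP in the gas phase wherever nothing else is named, with each barrier counted from the minimum at the reactant end of the path. For the ring opening, the calculation arrives at a barrier in free energy (harmonic, 1 M) above the minimum at the reactant end of the path at ωB97M-V/def2-TZVP//B3LYP-D3(BJ)/def2-SVP in the gas phase that comes to 22.6 kcal/mol. The blind forecast of 26.0 kcal/mol for the barrier in free energy (harmonic, 1 M) above the minimum at the reactant end of the path at ωB97M-V/def2-TZVP//B3LYP-D3(BJ)/def2-SVP in the gas phase lies 3.4 kcal/mol over the calculated value.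

What lies between the two ends of the path? Between reactant and product stands a reaction energy in free energy (harmonic, 1 M) between the minima at the two ends of the path at ωB97M-V/def2-TZVP//B3LYP-D3(BJ)/def2-SVP in the gas phase that comes to -10.0 kcal/mol. At this level the step runs further downhill than the nearly thermoneutral one that the forecaster expected.

And the length of the breaking bond? The optimised structures give C8-C3 measuring 1.57 Å at the reactant end of the path and C8-C3 measuring 2.04 Å at the transition state. The forecast of 2.12 Å for C8-C3 is 0.08 Å longer than the calculated value and counts as a hit.

By bond order is meant the Wiberg bond order in the IAO basis, by charge the IAO charge, at B3LYP-D3(BJ)/def2-SVP. What do the two ends of the breaking bond carry? C8 has 0.38 e on C8 at the reactant end of the path and then 0.42 e on C8 at the transition state. C3 has -0.31 e on C3 at the reactant end of the path and then -0.37 e on C3 at the transition state.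

How far have the bonds come at the saddle point? The breaking bond appears as C8-C3 with a bond order of 0.47, and C8-C3 has made 51% of its change in bond order. The three remaining bonds of the list appear as C8-C5 with a bond order of 1.21, C1-C3 with a bond order of 1.35 and C5-C1 with a bond order of 1.40. The blind forecast that the transition state would be central holds: the saddle point is central.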